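What does this ring do when it gives up sulfur dioxide, how high is the barrier, and how much room do I leave for the next step of this kind?

Start with what sits on the reacting atoms of `COC[C@@H:4]1[CH:5]=[CH:3][CH2:8][S:7]1(=O)=O`. C4 bears a methoxymethyl group and one hydrogen, and it is a stereocentre. C8 is a methylene carbon with two hydrogens. S7 lies between them, joined to both carbons, and bears two oxygens by double bonds. C5 and C3 each bear one hydrogen and share the one carbon-carbon double bond of the molecule. The reactant is a five-membered ring of four carbon atoms and one sulfur atom, and the methoxymethyl group is its one substituent on carbon.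

The whole step as drawn is `COC[C@@H:4]1[CH:5]=[CH:3][CH2:8][S:7]1(=O)=O>>COC/[CH:4]=[CH:5]/[CH:3]=[CH2:8].O=[S:7]=O`. As drawn, from left to right, this step is a cheletropic loss of sulfur dioxide from a 3-sulfolene to a diene.

Five bonds change in this step, and two of them are bonds to sulfur. C4-S7 breaks and C8-S7 breaks, which releases S7 with both of its oxygens as the separate molecule `O=[S:7]=O`. The ring is open at the place where S7 stood, and C4, C5, C3 and C8 remain as a chain. Within that chain, C4-C5 rises to a double bond, C3-C8 rises to a double bond, and C5-C3 drops to a single bond. In the diene `[CH2:8]=[CH:3]/[CH:5]=[CH:4]/COC`, C8 is a terminal methylene carbon, and C4 is no longer a stereocentre: it bears the methoxymethyl group and one hydrogen on a double bond drawn trans. The methoxymethyl group itself is untouched, and no bond to hydrogen changes.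

Geometries from B3LYP-D3(BJ)/def2-SVP; on them electronic energies in the gas phase, barriers from the reactant at its lowest located minimum. This step's barrier is 31.9 kcal/mol at M06-2X/def2-TZVP and 33.9 kcal/mol at ωB97M-V/def2-TZVP: it moves by +2.0 kcal/mol. The 477 steps of its class computed alike show +2.1 kcal/mol in the median for that change, eight of ten between +1.7 kcal/mol and +2.7 kcal/mol: this step lies inside that span. Add the class's median to a barrier at M06-2X/def2-TZVP: in eight of ten or more of these steps the sum lay within 0.6 kcal/mol of the barrier at ωB97M-V/def2-TZVP; on a next step of the class allow for as much. Held against this step: the sum, 34.0 kcal/mol, lies 0.1 kcal/mol from the barrier at ωB97M-V/def2-TZVP, 33.9 kcal/mol: inside the allowance.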